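The question is how high the barrier of `c1c2c(nc(C)nc2ccc1CN(c1ccc(cc1)S(=O)(=O)N1CCNCC1)C[C:6]#[CH:4])O.C1CCCCC1[N:2]=[N+:1]=[N-:5]>>[cH:4]1[n:2](C2CCCCC2)[n:1][n:5][c:6]1CN(c1ccc(cc1)S(N1CCNCC1)(=O)=O)Cc1cc2c(nc(C)nc2O)cc1` stands, with the substrate and the cyclohexyl azide as partners, and how long C4-N2 and C6-N5 are at the transition state.

On seeing the structures the forecaster thought of one thermal, uncatalysed step in which six electrons would move in a single event. The forecaster expected the main cost to be the bending of the linear azide and of the alkyne. It reasoned that bond formation would give little early return for this bending. The forecaster argued that the alkyl azide and the unactivated propargylic alkyne would have no strong donor-acceptor match. It judged the propargylic amine carbon to be only a weakly polarising substituent. The distant aromatic groups should do little beyond offering a dispersion contact between the partners. The forecaster reasoned that some of this contact would be lost at the saddle point. It thought the step would get no outside help in the gas phase. The forecaster concluded that the barrier would be the one typical of this uncatalysed reaction.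

For the geometry, the forecaster expected both forming bonds to be long at the transition state. It assumed that the two bonds would differ only slightly. It argued that C4 with only its hydrogen would be open to attack. The forecaster expected the bond to N2 to advance somewhat further even with the cyclohexyl group on N2. It reasoned that C6 with its propargylic substituent would let the bond to N5 lag slightly. The forecaster guessed C4-N2 to be the shorter of the two and C6-N5 the longer.

The reaction is a cycloaddition of an azide to a terminal alkyne that gives the 1,4-triazole.

In the drawn product a triazole ring carries the cyclohexyl group on N2 and the methylene group of the substrate on C6. The new bonds C4-N2 and C6-N5 each join an alkyne carbon to an outer nitrogen of the azide, with N1 between those two nitrogens.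

Coordinates and energies were produced by the neural network potential OrbMol v2. The potential was built to copy ωB97M-V/def2-TZVPD. A small network taught on similar steps at the potential's target DFT level corrected both geometries and energies. Gas-phase electronic energy is meant, measured from the two partners' complex.

The barrier is the quantity to settle here. The calculation arrives at a 24.4 kcal/mol barrier. The blind guess of 21.0 kcal/mol for the barrier lies 3.4 kcal/mol under the calculated value. The step as drawn carries an energy change of -70.3 kcal/mol between the path's two minima. The start is one located arrangement of the partners, in one conformer, which need not be the lowest.

The next matter is the bonding at the saddle point. Charges and Wiberg bond orders stem from GFN2-xTB. How far have the bonds of the two partners changed there? The alkyne shows a C4-C6 bond order of 2.60 at the saddle. The azide has an N2-N1 bond order of 1.49 beside an N1-N5 bond order of 2.07. The forming bonds carry a C4-N2 bond order of 0.25 and a C6-N5 bond order of 0.25.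

The lengths asked for remain. The product gives the reference, with C4-N2 measuring 1.35 Å at the end of the path and a C6-N5 distance of 1.36 Å at the product end. The optimised transition state has C4-N2 at 2.12 Å. The guess of 2.10 Å for C4-N2 is 0.02 Å shorter than the calculated value. The partner bond shows C6-N5 measuring 2.17 Å in the transition structure. The forecast of 2.20 Å for C6-N5 is 0.03 Å longer than the calculated value.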